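In `Fc1ccc(-[c:8]2[n:7][n:10][cH:6][n:11][n:5]2)cc1.[CH:3]#[CH:9]>>Fc1ccc([C@@:8]23[N:7]=[N:10][C@@H:6]([N:11]=[N:5]2)[CH:9]=[CH:3]3)cc1` the bonds to be made are C8-C3 and C6-C9, and no bond breaks as drawn. The step drawn here, read from left to right, is a Diels-Alder reaction of an azine with an alkyne. The azine is a tetrazine, a six-membered ring that runs C8, N7, N10, C6, N11, N5 and back to C8, with four nitrogen atoms and two carbon atoms, the carbons facing each other across the ring. C8 carries a para-fluorophenyl group and C6 carries a hydrogen. The alkyne is acetylene, in which C3 and C9 are joined by a triple bond and each carries one hydrogen. The product side holds one molecule, a bicyclic adduct with C8 and C6 as its bridgeheads. Three bridges of two atoms each join these bridgeheads: N7-N10, N5-N11 and C3-C9. Any two of the bridges, with the bridgeheads, make up a six-membered ring. In the adduct C8 has four neighbours, namely N7, N5, C3 and a carbon of the fluorophenyl ring, and C6 has four as well, namely N10, N11, C9 and its hydrogen. C8-N5, C8-N7, N10-C6 and N11-C6 each drop to a single bond. N5-N11 and N7-N10 each rise to a double bond. C3-C9 drops from a triple bond to a double bond. All energies are electronic energies in the gas phase; each reaction energy is taken between the separate, relaxed molecules of the two sides; one set of geometries, optimised at B3LYP-D3(BJ)/def2-SVP, serves both levels. This step's reaction energy is -29.7 kcal/mol at B3LYP/def2-SVP and -36.6 kcal/mol at B3LYP-D3(BJ)/def2-SVP: the reaction energy shifts by -6.9 kcal/mol. Over 182 counted steps of this class, shifts run from -11.0 kcal/mol to -6.9 kcal/mol in eight cases of ten, with a median of -8.8 kcal/mol; this step, one of those counted, lies at the upper end of that span. With a further step of this class in hand, its reaction energy at B3LYP/def2-SVP less 8.8 kcal/mol stands for the one at B3LYP-D3(BJ)/def2-SVP, usually to within 2.2 kcal/mol, as far as that span reaches from the median; such a margin covers the move from one level to the other and says nothing of the error left at the second. On this step: -29.7 kcal/mol less 8.8 kcal/mol gives -38.5 kcal/mol; the calculation at B3LYP-D3(BJ)/def2-SVP has -36.6 kcal/mol; the two values lie 1.9 kcal/mol apart, inside the margin; if the 8.8 kcal/mol is left out, the gap comes to 6.9 kcal/mol.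

How often such an estimate holds was counted on some computed cases of the class; for further cases it may hold less often.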